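`CO[C:4](=[CH2:6])[O:9][CH2:2]/[CH:7]=[CH:1]/c1ccc(O)cc1`

One bond has to be made and one has to be broken: C6-C1 forms and O9-C2 breaks. In the same step C4-O9 rises to a double bond and C2-C7 rises to a double bond, while C6-C4 drops to a single bond and C7-C1 drops to a single bond. The reactant `[CH2:6]=[C:4](OC)[O:9][CH2:2]/[CH:7]=[CH:1]/c1ccc(O)cc1` carries a terminal methylene group, C6, on C4, which also bears a methoxy group. O9 links C4 to C2 of a three-carbon chain, and the other end of that chain, C1, holds the hydroxyphenyl ring. In the product `[CH2:2]=[CH:7][C@H:1]([CH2:6][C:4](=[O:9])OC)c1ccc(O)cc1`, a methyl ester, C1 holds that ring, a vinyl group and the methylene group C6 attached to the ester carbon C4. At the saddle point the reacting atoms form a ring of six atoms, a chair. The saddle point and the minima on both sides were optimised at B3LYP-D3(BJ)/def2-SVP, and every other level here is a single point on those geometries. How high does the saddle point stand above the reactant? What barrier does each of the other levels give for this same saddle point, and how far does each differ from the level of the geometries?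

Energies are given in electronic energy at B3LYP-D3(BJ)/def2-SVP in the gas phase, unless something else is named, and a barrier is counted from the reactant at its lowest located minimum. The step has an 18.8 kcal/mol barrier in electronic energy above the reactant at its lowest located minimum at B3LYP-D3(BJ)/def2-SVP in the gas phase. The first single point on these structures gives a 25.4 kcal/mol barrier in electronic energy above the reactant at its lowest located minimum at M06-2X/6-31G(d)//B3LYP-D3(BJ)/def2-SVP in the gas phase. The second single point, again on the same structures, gives a 20.4 kcal/mol barrier in electronic energy above the reactant at its lowest located minimum at PBE0-D3(BJ)/def2-TZVP//B3LYP-D3(BJ)/def2-SVP in the gas phase.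

The two ends of the step raise a question of their own: what separates the reactant from the product? The ester `C=C[C@H](CC(=O)OC)c1ccc(O)cc1` and its precursor `C=C(OC)OC/C=C/c1ccc(O)cc1` are linked by a reaction energy of -31.1 kcal/mol in electronic energy between the separate, relaxed molecules of the two sides at B3LYP-D3(BJ)/def2-SVP in the gas phase. The first single point on the two minima gives a reaction energy of -31.8 kcal/mol in electronic energy between the separate, relaxed molecules of the two sides at M06-2X/6-31G(d)//B3LYP-D3(BJ)/def2-SVP in the gas phase. The second one gives a reaction energy of -32.4 kcal/mol in electronic energy between the separate, relaxed molecules of the two sides at PBE0-D3(BJ)/def2-TZVP//B3LYP-D3(BJ)/def2-SVP in the gas phase.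

The differences from the level of the geometries come next, for the barrier and in the same order of levels. Going from B3LYP-D3(BJ)/def2-SVP to M06-2X/6-31G(d)//B3LYP-D3(BJ)/def2-SVP, in electronic energy in the gas phase, raises the barrier, counted from the reactant at its lowest located minimum, by 6.6 kcal/mol. For the remaining level, going from B3LYP-D3(BJ)/def2-SVP to PBE0-D3(BJ)/def2-TZVP//B3LYP-D3(BJ)/def2-SVP, in electronic energy in the gas phase, raises the barrier, counted from the reactant at its lowest located minimum, by 1.7 kcal/mol.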